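Look at what sits on the reacting atoms, and take the reaction as drawn: `O=C(c1ccc([C:6]#[N+:9][S-:4])cc1)C(F)(F)F.Cl[C:7]#[CH:5]>>O=C(c1ccc(-[c:6]2[n:9][s:4][c:7](Cl)[cH:5]2)cc1)C(F)(F)F`. On the left you have two molecules. One is the nitrile sulfide `O=C(c1ccc([C:6]#[N+:9][S-:4])cc1)C(F)(F)F`, and its reacting chain runs C6, N9, S4, with C6 triple-bonded to N9, a formal plus charge on N9 and a formal minus charge on S4. What does C6 carry? A benzene ring, and that ring bears a trifluoroacetyl group at the position para to C6. S4 carries nothing beyond N9. The other molecule is chloroacetylene `[CH:5]#[C:7]Cl`, and its two carbons differ: C7 bears the chlorine, C5 bears a hydrogen. The step drawn here, read from left to right, is a 1,3-dipolar cycloaddition of a nitrile sulfide to an alkyne.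

Now follow the atoms across the arrow. Which new bonds do you need? Two bonds form. C6-C5 joins the carbon end of the nitrile sulfide to the hydrogen-bearing carbon of the alkyne. S4-C7 joins the sulfur end to the chlorine-bearing carbon. Does any atom leave? No: every atom on the left is found again on the right. What becomes of the two triple bonds? C6-N9 is drawn triple on the left and stands as a ring bond on the right. C5-C7 is likewise drawn triple on the left and stands as a ring bond on the right. The formal charges on N9 and S4 are gone from the product `O=C(c1ccc(-c2cc(Cl)sn2)cc1)C(F)(F)F`.

Where has the trifluoroacetyl group gone? It stands where it stood, para to C6 on the benzene ring, and none of its bonds is among those that change. Which way round has the alkyne been added? The drawn product tells you: the chlorine sits on the carbon bonded to sulfur, and the hydrogen on the carbon bonded to the aryl-bearing carbon. Now read round the new ring of the product: C6, N9, S4, C7, C5, and back to C6. That makes a five-membered ring, with nitrogen and sulfur as neighbours. On this ring C6 bears the aryl group, C7 bears the chlorine and C5 bears the hydrogen.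

Counted from the complex of the two partners, the energies are electronic, at B3LYP-D3(BJ)/def2-SVP in the gas phase; how far a bond has come is measured by the share made of its change in Wiberg bond order from end to end of the path. The barrier comes to 14.8 kcal/mol, the reaction energy to -78.9 kcal/mol. The saddle point has C6-C5 at 2.31 Å (bond order 0.23) and S4-C7 at 2.79 Å (bond order 0.20). On the mean the two forming bonds have come 18% of their way at the saddle point; the 205 steps of its class computed alike show a median of 18%, eight of ten between 16% and 20%: this step lies inside that span. Of these steps the half with a reaction energy of -75.4 kcal/mol or under has its saddle points at a median of 17%, the other half at 19%: in this class the bonds have come less far at the saddle points of the more downhill steps; this step is of the more downhill half. Three classes computed alike, in the order of their median reaction energies, each with that median and with the median of how far the bonds have come at its saddle points: this step's class, 205 steps: -75.4 kcal/mol, 18%; a four-electron ring opening of a 2H-oxete, 209 steps: -27.6 kcal/mol, 48%; a [2+2] cycloreversion of a beta-lactone to a ketene and a carbonyl compound, 143 steps: +25.4 kcal/mol, 62%. A next step of this step's class has 2 points to allow for around the class's median: eight of ten or more of its steps keep within that; less far the more downhill that next step is. With the geometries unchanged, a better level, ωB97M-V/def2-TZVP, gives this step a reaction energy of -88.7 kcal/mol. At ωB97M-V/def2-TZVP the median reaction energy for this step's class would be about -83 kcal/mol in place of -75.4 kcal/mol.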